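Which bonds have to be made and broken in `C[C:6]1(C)[O:5][CH:4]=[C:1]1c1ccc(Br)cc1>>C[C:6](C)=[C:1](c1ccc(Br)cc1)[CH:4]=[O:5]`? O5-C6 breaks, and the drawing marks no new connection between atoms. The ring of four atoms, O5, C4, C1 and C6, opens. C6 carries two methyl groups, C1 carries the bromophenyl group and C4 carries a hydrogen.

What becomes of the other bonds of that ring? C4-C1 drops to a single bond. O5-C4 rises to a double bond, and C1-C6 rises to a double bond. The step drawn here, read from left to right, is a four-electron ring opening of a 2H-oxete.

Where do the structures come from? The saddle point and the minima on both sides were optimised at B3LYP-D3(BJ)/def2-SVP, and every other level in this account is a single point on those structures. Three questions are open. How high is the barrier at each level? What reaction energy does each level assign? How far does each barrier lie from the value at the geometry's own level?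

The first question needs a convention: read every energy as electronic energy at B3LYP-D3(BJ)/def2-SVP in the gas phase unless the sentence names something else, and every barrier as measured from the reactant at its lowest located minimum. The opening of the ring faces a barrier of 24.4 kcal/mol in electronic energy above the reactant at its lowest located minimum at B3LYP-D3(BJ)/def2-SVP in the gas phase.

What do the other levels assign to this same saddle point? The first single point brings a barrier of 24.7 kcal/mol in electronic energy above the reactant at its lowest located minimum at B3LYP/6-31G(d)//B3LYP-D3(BJ)/def2-SVP in the gas phase. Next stands a barrier of 25.3 kcal/mol in electronic energy above the reactant at its lowest located minimum at B3LYP/def2-SVP//B3LYP-D3(BJ)/def2-SVP in the gas phase. The third single point brings a barrier of 23.8 kcal/mol in electronic energy above the reactant at its lowest located minimum at B3LYP-D3(BJ)/6-31G(d)//B3LYP-D3(BJ)/def2-SVP in the gas phase. The fourth comes to a barrier of 22.6 kcal/mol in electronic energy above the reactant at its lowest located minimum at B3LYP-D3(BJ)/def2-TZVP//B3LYP-D3(BJ)/def2-SVP in the gas phase. The fifth and final one arrives at a barrier of 28.1 kcal/mol in electronic energy above the reactant at its lowest located minimum at ωB97M-V/def2-TZVP//B3LYP-D3(BJ)/def2-SVP in the gas phase.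

Now the reaction energies, from the oxete to the open product. The geometry's own level assigns a reaction energy of -18.9 kcal/mol in electronic energy between the reactant and the product, each at its lowest located minimum at B3LYP-D3(BJ)/def2-SVP in the gas phase. The single points then supply a reaction energy of -18.1 kcal/mol in electronic energy between the reactant and the product, each at its lowest located minimum at B3LYP/6-31G(d)//B3LYP-D3(BJ)/def2-SVP in the gas phase and a reaction energy of -17.8 kcal/mol in electronic energy between the reactant and the product, each at its lowest located minimum at B3LYP/def2-SVP//B3LYP-D3(BJ)/def2-SVP in the gas phase. After these come a reaction energy of -19.2 kcal/mol in electronic energy between the reactant and the product, each at its lowest located minimum at B3LYP-D3(BJ)/6-31G(d)//B3LYP-D3(BJ)/def2-SVP in the gas phase and a reaction energy of -19.9 kcal/mol in electronic energy between the reactant and the product, each at its lowest located minimum at B3LYP-D3(BJ)/def2-TZVP//B3LYP-D3(BJ)/def2-SVP in the gas phase. The series closes with a reaction energy of -16.5 kcal/mol in electronic energy between the reactant and the product, each at its lowest located minimum at ωB97M-V/def2-TZVP//B3LYP-D3(BJ)/def2-SVP in the gas phase.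

How far, then, does each barrier lie from the value at the geometry's own level? Taking the levels in the same order, going from B3LYP-D3(BJ)/def2-SVP to B3LYP/6-31G(d)//B3LYP-D3(BJ)/def2-SVP, in electronic energy in the gas phase, moves the barrier, counted from the reactant at its lowest located minimum, by 0.3 kcal/mol, which counts as about the same. As for the dispersion term, at B3LYP-D3(BJ)/def2-SVP, in electronic energy, the D3(BJ) dispersion term moves the barrier, counted from the reactant at its lowest located minimum, by 0.9 kcal/mol, which counts as about the same. Next, going from B3LYP-D3(BJ)/def2-SVP to B3LYP-D3(BJ)/6-31G(d)//B3LYP-D3(BJ)/def2-SVP, in electronic energy in the gas phase, moves the barrier, counted from the reactant at its lowest located minimum, by 0.6 kcal/mol, which counts as about the same. Then, going from B3LYP-D3(BJ)/def2-SVP to B3LYP-D3(BJ)/def2-TZVP//B3LYP-D3(BJ)/def2-SVP, in electronic energy in the gas phase, lowers the barrier, counted from the reactant at its lowest located minimum, by 1.8 kcal/mol. Finally, going from B3LYP-D3(BJ)/def2-SVP to ωB97M-V/def2-TZVP//B3LYP-D3(BJ)/def2-SVP, in electronic energy in the gas phase, raises the barrier, counted from the reactant at its lowest located minimum, by 3.7 kcal/mol.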